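The forecaster reasoned from two groups at once: a sulfonyl group and an aldehyde group should each drain electron density from the molecule that bears it. The step it was looking at is `O=S(=O)(c1ccccc1)[N:4]=[N+:6]=[N-:2].C/[CH:3]=[CH:7]/C=O>>C[C@H:3]1[N:4](S(=O)(=O)c2ccccc2)[N:6]=[N:2][C@@H:7]1C=O`. The step drawn here, read from left to right, is a 1,3-dipolar cycloaddition of an azide to an alkene. Partner A is `[N-:2]=[N+:6]=[N:4]S(=O)(=O)c1ccccc1`, which bears N2, N4 and N6, and partner B is `C/[CH:3]=[CH:7]/C=O`, which bears C3 and C7. As drawn, two bonds form, N4-C3 and N2-C7, and the product holds a ring of five atoms: C3, N4, N6, N2 and C7. N4 carries the benzenesulfonyl group, C3 the methyl group and C7 the aldehyde group.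

What has to be known before anyone can trust an estimate for this step? Three things at least: what the saddle point costs in energy, how long the forming bonds are there, and what the transition state looks like.

The forecaster reasoned that neither electronic pairing of the two partners should be strongly favored. That mismatch should raise the barrier, the forecaster concluded. On the lengths, the forecaster mistakenly reasoned that the terminal nitrogen N2 would keep the greater nucleophilic character with the sulfonyl group present, though the nucleophilic end of an azide is the substituted nitrogen, here N4. It expected N2-C7 to be the shorter forming bond and N4-C3 to be the longer. The forecaster reasoned that the reaction energy and forming bonds still long against their final single-bond lengths would make the transition state central.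

What, then, does the path itself look like? Along the path the bonds change in one stage. The saddle point between the two ends has a single imaginary frequency of 365i cm-1.

How long are the forming bonds at that point? The optimised structure has N4-C3 at 2.02 Å at the transition state. The forecast of 2.38 Å for N4-C3 is 0.36 Å longer than the calculated value. The other new bond needs its own check. Here the calculation has N2-C7 at 2.26 Å. The forecast of 2.12 Å for N2-C7 is 0.14 Å shorter than the calculated value and counts as a hit. N2-C7 at the transition state, 2.26 Å, is longer than N4-C3, 2.02 Å. The forecast that N2-C7 would be the shorter forming bond does not hold. A distance at the saddle point means little until it stands beside the finished bond. The closed ring has N4-C3 at 1.48 Å at the product end of the path and N2-C7 at 1.49 Å.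

Does the motion across the saddle point involve both forming bonds? Of the stretching of the two forming bonds in the imaginary mode, N4-C3 makes up 44%.

Length is one measure of a bond, and its order is another. By bond order is meant the Wiberg bond order in the IAO basis, by charge the IAO charge, at B3LYP-D3(BJ)/def2-SVP. The new bonds show an N4-C3 bond order of 0.39 at the transition state and an N2-C7 bond order of 0.31. The bonds already present in the partners show an N4-N6 bond order of 1.37, an N2-N6 bond order of 2.15 and a C3-C7 bond order of 1.42. How far has each new bond come? N4-C3 has covered 41% of the way to its product bond order, and N2-C7 has covered 32% of the way to its product bond order. On average the two forming bonds stand at 36% of their change in bond order. The blind forecast that the transition state would be central does not hold: the transition state is early.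

Has charge passed between the partners at this point? Partner A has taken up 0.03 e of charge at the transition state, and partner B has given up 0.03 e of charge at the transition state.

The energy can be taken up now. What follows is electronic energy at ωB97M-V/def2-TZVP on geometries from B3LYP-D3(BJ)/def2-SVP in the gas phase wherever nothing else is named, with each barrier counted from the complex of the two partners. For the step as a whole the calculation has a reaction energy of -21.1 kcal/mol in electronic energy between the minima at the two ends of the path at ωB97M-V/def2-TZVP//B3LYP-D3(BJ)/def2-SVP in the gas phase. The frontier orbitals of the two partners are the next thing to inspect. The gap from the HOMO of partner A to the LUMO of partner B at B3LYP-D3(BJ)/def2-SVP, 6.0 eV, is larger than the gap from the HOMO of partner B to the LUMO of partner A at B3LYP-D3(BJ)/def2-SVP, 4.7 eV.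

What does it cost to bring the partners into the geometry of the saddle point? The electronic distortion energy of partner A at B3LYP-D3(BJ)/def2-SVP in the gas phase, 25.1 kcal/mol, is larger than that of partner B, 9.0 kcal/mol. The answering term is an electronic interaction energy of -25.0 kcal/mol between the two distorted partners at the transition state at B3LYP-D3(BJ)/def2-SVP in the gas phase. The 25.1 kcal/mol of electronic energy to distort partner A, the 9.0 kcal/mol of electronic energy to distort partner B and the electronic interaction energy of -25.0 kcal/mol between them add up to the barrier of 9.1 kcal/mol in electronic energy above the separated molecules at B3LYP-D3(BJ)/def2-SVP in the gas phase.

One quantity from the start of this reasoning remains open. The calculation puts it at a barrier of 22.5 kcal/mol in electronic energy above the complex of the two partners at ωB97M-V/def2-TZVP//B3LYP-D3(BJ)/def2-SVP in the gas phase. The blind forecast of 23.0 kcal/mol for the barrier in electronic energy above the complex of the two partners at ωB97M-V/def2-TZVP//B3LYP-D3(BJ)/def2-SVP in the gas phase lies 0.5 kcal/mol over the calculated value and counts as a hit.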